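The question is which path the reaction `CC(=O)C[S:4]C.C=C[CH2:8][Br:5]>>C=C[CH2:8][S@@+:4](C)CC(C)=O.[Br-:5]` takes and how high its barrier is.

S4 bears a methyl group and a methylene group, and that methylene group is joined to a ketone carbonyl. C8 is a methylene carbon that bears Br5 and stands next to a carbon-carbon double bond. S4-C8 forms and C8-Br5 breaks; the neutral partners become a sulfonium cation and a bromide anion. As drawn, from left to right, this step is a bimolecular alkylation of a sulfide by an alkyl halide to a sulfonium salt.

From these structures one would expect the sulfur to attack C8 from the back side and push out Br5. The forecaster reasoned that a substitution at a saturated carbon should couple the two bond changes, so that both bonds would change together in a path of one stage. The double bond next to C8 should ease the substitution by conjugation, and the good leaving group should ease it further. The ketone was thought to make the sulfur a somewhat weaker nucleophile. The forecaster expected a barrier typical of sulfide alkylations, tempered downward by the allylic position. The forecaster argued that neutral partners going to an ion pair would separate charge along the path, and it concluded that the transition state should be central.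

The path is now followed from the reactant end toward the product end, with S4, C8 and Br5 as the atoms to watch. For what comes next, the level is B3LYP-D3(BJ)/ma-def2-SVP (with p functions on hydrogen) in a conductor-like polarizable continuum model of acetonitrile and the energies are given in electronic energy, unless something else is named; a barrier is counted from the complex of the two partners; the geometries were optimised in that medium too. By bond order is meant the Wiberg bond order in the IAO basis, by charge the IAO charge.

Take S4-C8 and C8-Br5: at 1% of the stretch of the path in which the bonds change the electronic energy at B3LYP-D3(BJ)/ma-def2-SVP (with p functions on hydrogen) in a conductor-like polarizable continuum model of acetonitrile is 2.6 kcal/mol above the complex of the two partners, with S4-C8 at 3.13 Å (bond order 0.03), C8-Br5 at 2.12 Å (0.84).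

Where does the transition state lie? The transition state lies at 52% of the stretch of the path in which the bonds change. The blind forecast that the transition state would be central holds: the two forming and breaking bonds have made 50% of their change in bond order at the transition state, on average: by that measure (under 40% early, over 60% late) it is central; where it lies on the way, in per cent of the stretch, is another measure.

How high is the barrier? The calculation gives a barrier of 18.8 kcal/mol in electronic energy above the complex of the two partners at ωB97M-V/def2-TZVP//B3LYP-D3(BJ)/ma-def2-SVP (with p functions on hydrogen) in a conductor-like polarizable continuum model of acetonitrile. Along the path itself stands a barrier of 10.7 kcal/mol in electronic energy above the complex of the two partners at B3LYP-D3(BJ)/ma-def2-SVP (with p functions on hydrogen) in a conductor-like polarizable continuum model of acetonitrile. The blind forecast of 20.0 kcal/mol for the barrier in electronic energy above the complex of the two partners at B3LYP-D3(BJ)/ma-def2-SVP (with p functions on hydrogen) in a conductor-like polarizable continuum model of acetonitrile was 9.3 kcal/mol too high.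

Do S4-C8 and C8-Br5 change together, or does one bond move ahead of the other? The blind forecast that the two bonds would change together along the path does not hold: along the path S4-C8 lags behind C8-Br5. C8-Br5 reaches half of its change at 39% of the stretch of the path in which the bonds change, and S4-C8 reaches half of its change at 65% of that stretch. On the number of stages, the blind forecast that the path would run in one stage holds: the path has a single stage.

Return to S4-C8 and C8-Br5: at 99% of the stretch of the path in which the bonds change the electronic energy at B3LYP-D3(BJ)/ma-def2-SVP (with p functions on hydrogen) in a conductor-like polarizable continuum model of acetonitrile is 1.1 kcal/mol above the complex of the two partners, with S4-C8 at 1.99 Å (bond order 0.83), C8-Br5 at 3.19 Å (0.03). The point at 99% of that stretch is not the path's end: its energy stands 6.8 kcal/mol above the minimum at the product end of the path. The step has a -5.7 kcal/mol reaction energy in electronic energy between the minima at the two ends of the path at B3LYP-D3(BJ)/ma-def2-SVP (with p functions on hydrogen) in a conductor-like polarizable continuum model of acetonitrile.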